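`Clc1ccc([C:7]([CH:10]=[C:6]=[O:1])=[O:9])cc1.C[C:5](C(F)(F)F)=[O:4]>>C[C@@:5]1(C(F)(F)F)[O:9][C:7](c2ccc(Cl)cc2)=[CH:10][C:6](=[O:1])[O:4]1`

`CCC(=O)[C:7](=[O:9])[CH:10]=[C:6]=[O:1].C[C:5](C(F)(F)F)=[O:4]>>CCC(=O)[C:7]1=[CH:10][C:6](=[O:1])[O:4][C@:5](C)(C(F)(F)F)[O:9]1`

Taken from left to right as drawn, the one reaction is a [4+2] cycloaddition of an alpha-oxoketene with a carbonyl compound to a 1,3-dioxin-4-one and so is the other.

The 4-chlorophenyl member and the propanoyl member take the same ketone on the left-hand side, `C[C:5](=[O:4])C(F)(F)F`, whose carbonyl carbon C5 carries a methyl group and a trifluoromethyl group and is double-bonded to O4. The other molecule on the left-hand side is in each case an alpha-oxoketene: C7 is double-bonded to O9 and joined through C10, which has one hydrogen, to the ketene carbon C6, and C6 is double-bonded to O1. On the right-hand side each member has one molecule, with a six-membered ring made of O9, C5, O4, C6, C10 and C7. The ring holds two new bonds that the left-hand side lacks: O9-C5 forms and C6-O4 forms. No pair of atoms bonded on the left-hand side comes apart. C5-O4 drops to a single bond, O9-C7 drops to a single bond and C10-C6 drops to a single bond, while C7-C10 rises to a double bond.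

The one changed group stands on C7, on both sides of each reaction. C7 is an atom whose bonds change: a carbonyl carbon on the left-hand side, and on the right-hand side a ring carbon with a single bond to O9 and a double bond to C10. The 4-chlorophenyl member has a benzene ring there, attached through a ring carbon, with the chlorine at the para position. The propanoyl member has a carbonyl carbon attached to C7, and that carbon carries an ethyl group.

The level B3LYP-D3(BJ)/def2-SVP and electronic energy are common to the four reaction energies; one definition serves both members: right-hand side less left-hand side, taken between the separate, relaxed molecules of the two sides; structures are not part of the comparison: reactants and products are the gas-phase ones in both media; which member has the lower, that is the more negative, reaction energy is said only for differences above 1.0 kcal/mol.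

In the gas phase the reaction energy of the 4-chlorophenyl member is -33.3 kcal/mol and that of the propanoyl member -27.8 kcal/mol: a difference of 5.5 kcal/mol, and the 4-chlorophenyl member lies lower.

In a conductor-like polarizable continuum model of acetonitrile the 4-chlorophenyl member shows a reaction energy of -30.9 kcal/mol, the propanoyl member one of -26.0 kcal/mol; the two differ by 4.9 kcal/mol, with the 4-chlorophenyl member the lower.

The propanoyl member's reaction energy less the 4-chlorophenyl member's equals the energy of an exchange on paper, in which the propanoyl member's reaction runs forwards and the 4-chlorophenyl member's backwards.

Putting the conductor-like model of acetonitrile in place of the gas phase shifts the 4-chlorophenyl member's reaction energy by +2.4 kcal/mol and the propanoyl member's by +1.8 kcal/mol; the difference reads +5.5 kcal/mol in the gas phase and +4.9 kcal/mol in the conductor-like model of acetonitrile and so changes by 0.6 kcal/mol.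

From 468 reactions of this class 824 pairs were formed and counted: the median shift of a reaction energy is 1.7 kcal/mol in size, the median change of a difference 0.5 kcal/mol; eight in ten differences change by 1.1 kcal/mol or less; for the 551 pairs that can be ranked in the gas phase, the ranking in the conductor-like model of acetonitrile is the same in 502, reversed in 1 and too close to call in 48; that count includes this pair.

Looking ahead to the next pair of this class, the difference in the gas phase is kept as the estimate in the conductor-like model of acetonitrile, with 1.1 kcal/mol either way covering eight cases out of ten; in 502 of the 551 ranked pairs the lower member stays the same; one reaction energy alone shifts by 1.7 kcal/mol in the median, at least double the 0.5 kcal/mol of a difference; the counts compare one setting with the other and give no verdict on the continuum model.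

In this pair the difference changes by 0.6 kcal/mol, within the rule's 1.1 kcal/mol; the 4-chlorophenyl member stays the lower member, in the gas phase and in the conductor-like model of acetonitrile.

How often such an estimate holds was counted on some computed cases of the class; for further cases it may hold less often.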